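`C[CH2:3][OH:4].C1COC(C[CH:6]=[O:1])O1>>C[CH:3]=[O:4].C1COC(C[CH2:6][OH:1])O1`

`C[CH2:3][OH:4].Fc1cc(F)cc(C[CH:6]=[O:1])c1>>C[CH:3]=[O:4].Fc1cc(F)cc(C[CH2:6][OH:1])c1`

One class holds both reactions shown: taken from left to right as drawn, either one is an uncatalysed transfer of two hydrogens from an alcohol to a carbonyl group.

The single change between the two structures is one group: the 1,3-dioxolan-2-yl member carries a five-membered ring with two oxygen atoms, joined through the ring carbon between those oxygens, and the 3,5-difluorophenyl member carries a benzene ring with two fluorine atoms, joined through a ring carbon. On the left-hand side of each reaction stand ethanol, with C3, O4, H4 and H3, and an aldehyde with the carbonyl atoms C6 and O1. On the right-hand side stand acetaldehyde and a primary alcohol. The right-hand side has two bonds that the left-hand side lacks: H3-C6 forms at the carbon of the aldehyde, and H4-O1 forms at its oxygen. Two bonds of ethanol are gone: H3-C3 breaks, and O4-H4 breaks. C3-O4 rises to a double bond, and C6-O1 drops to a single bond. On both sides the group stands on the methylene carbon next to C6, so one carbon lies between it and C6; the molecule that holds C3 and O4 has no such group.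

The reaction energies compared are electronic ones, from the single level B3LYP-D3(BJ)/def2-SVP; a difference of 1.0 kcal/mol or less is too close to call; above that, the lower reaction energy is the more negative or less positive one; reactants and products keep their gas-phase structures, and the solvent model is applied to these in a single-point calculation; a reaction energy is, for both members, the difference between the separate, relaxed molecules of the two sides, left-hand side subtracted from right-hand side.

The 1,3-dioxolan-2-yl member's reaction energy in the gas phase amounts to -4.6 kcal/mol, the 3,5-difluorophenyl member's to -3.2 kcal/mol: a difference of 1.4 kcal/mol, and the 1,3-dioxolan-2-yl member lies lower.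

The 1,3-dioxolan-2-yl member has a reaction energy of -4.1 kcal/mol in a conductor-like polarizable continuum model of toluene, the 3,5-difluorophenyl member one of -2.5 kcal/mol; the difference comes to 1.6 kcal/mol, and the lower value belongs to the 1,3-dioxolan-2-yl member.

Run the 3,5-difluorophenyl member's reaction forwards and the 1,3-dioxolan-2-yl member's backwards, on paper: the energy of that exchange is the 3,5-difluorophenyl member's reaction energy less the 1,3-dioxolan-2-yl member's.

From the gas phase to the conductor-like model of toluene, +0.5 kcal/mol is the shift of the 1,3-dioxolan-2-yl member's reaction energy and +0.7 kcal/mol that of the 3,5-difluorophenyl member's; the difference was +1.4 kcal/mol and becomes +1.6 kcal/mol: a change of 0.2 kcal/mol.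

Within the class (242 counted pairs from 215 reactions), a pair's difference changes by a median of 0.3 kcal/mol, against 0.5 kcal/mol for a reaction energy alone, both as sizes; in eight pairs out of ten the change is 0.6 kcal/mol or less; a lower member can be named in the gas phase in 153 pairs: in the conductor-like model of toluene the same member is lower in 146, the other in none, and the call is too close in 7; this pair is part of that count.

If the pair is a new one of this class, take the difference in the conductor-like model of toluene to be its value in the gas phase: within 0.6 kcal/mol of that value eight times out of ten; in 146 of the 153 ranked pairs the lower member stays the same; one reaction energy alone shifts by 0.5 kcal/mol in the median, more than the 0.3 kcal/mol of a difference but short of double; the accuracy of the continuum model is not what these counts test.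

The rule, applied to this pair, misses by 0.2 kcal/mol, within the 0.6 kcal/mol allowed; the ranking is the same both times: the 1,3-dioxolan-2-yl member lies lower in the gas phase and in the conductor-like model of toluene.

How often such an estimate holds was counted on some computed cases of the class; for further cases it may hold less often.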